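A: The forecaster saw only the drawn structures, the list of changing bonds, the level and the medium. It saw no number of the calculation. The reactant is `C=CCNC1OC1N`, an oxirane with an amino group on one ring carbon and an allylamino group on the other.

B: And what has to happen to it?

A: The labelled reaction is `C=[CH:1][CH2:6][NH:9][CH:4]1OC1N>>N[C@H]1O[C-:4]1[NH+:9]=[CH2:6].C=[CH2:1]`. C4-H4 breaks and C1-H4 forms. C6-C1 breaks, which releases `C=C`. What remains is `[CH2:6]=[NH+:9][C-:4]1O[C@@H]1N`, drawn with a negative formal charge on C4 and a positive one on N9.

B: How did the forecaster get from that to a barrier?

A: The forecaster pictured the reacting atoms as a small cyclic array. It reasoned that such a tight loop should make the barrier very high for a neutral closed-shell molecule. The forecaster argued that the loss of a carbon-carbon bond and the separation of charge would add to the cost.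

B: And the position of the transition state?

A: The forecaster mistakenly judged that the carbanion at the ring carbon would get no real stabilisation from its neighbours, when in fact the adjacent iminium group stabilises it as part of an azomethine ylide. It reasoned that ethylene could not compensate for that supposed lack of stabilisation, so the step should be strongly endothermic. From there it expected a late transition state.

B: What of the lengths?

A: The forecaster expected the breaking bond to hydrogen to be stretched past the midpoint of the transfer. It thought that the carbon-carbon bond should be largely gone, so that ethylene could leave.

B: Then begin with the geometry. Where does H4 start, and where is it at the saddle point?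

A: The optimised reactant has C4-H4 measuring 1.10 Å at the reactant end of the path. The saddle point shows C4-H4 measuring 1.83 Å at the transition state. The forecast of 1.55 Å for C4-H4 was 0.28 Å too short.

B: Its new partner?

A: In the same structure, C4-H4 at the transition state, 1.83 Å, is longer than C1-H4, 1.17 Å.

B: And the carbon-carbon bond?

A: It begins as C6-C1 measuring 1.51 Å at the reactant end of the path, and the calculation finds C6-C1 measuring 2.05 Å at the transition state. On that distance, the forecast of 2.15 Å for C6-C1 was 0.10 Å too long, which counts as a hit.

B: Lengths are one thing. How far have the bonds changed?

A: A convention beforehand: charges are IAO charges and bond orders are Wiberg bond orders in the IAO basis, at B3LYP-D3(BJ)/def2-SVP. For the hydrogen transfer, C4-H4 has covered 81% of the way to its product bond order at the transition state, and C1-H4 has covered 81% of the way to its product bond order. For the cleavage, C6-C1 has covered 56% of the way to its product bond order.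

B: An overall figure?

A: Yes: on average the three forming and breaking bonds stand at 73% of their change in bond order. As to where the saddle point lies, the blind forecast that the transition state would be late holds: the transition state is late.

B: Now the energies. What is the convention?

A: For all of them, the level is ωB97M-V/def2-TZVP//B3LYP-D3(BJ)/def2-SVP in the gas phase and the energies are given in electronic energy, unless something else is named; a barrier is counted from the minimum at the reactant end of the path. The two ends of the path are separated by a reaction energy of 66.4 kcal/mol in electronic energy between the minima at the two ends of the path at ωB97M-V/def2-TZVP//B3LYP-D3(BJ)/def2-SVP in the gas phase.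

B: How high is the saddle point?

A: The geometry level itself yields a barrier in electronic energy above the minimum at the reactant end of the path at B3LYP-D3(BJ)/def2-SVP in the gas phase that comes to 72.1 kcal/mol. The reference result is a barrier in electronic energy above the minimum at the reactant end of the path at ωB97M-V/def2-TZVP//B3LYP-D3(BJ)/def2-SVP in the gas phase that comes to 83.8 kcal/mol. The blind forecast of 65.0 kcal/mol for the barrier in electronic energy above the minimum at the reactant end of the path at ωB97M-V/def2-TZVP//B3LYP-D3(BJ)/def2-SVP in the gas phase was 18.8 kcal/mol too low.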